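In `O=[N+]([O-])c1ccc([C:6]2=[CH:7][CH2:8][CH:4]=[CH:1][CH2:11]2)cc1>>O=[N+]([O-])c1ccc(-[c:6]2[cH:7][cH:8][cH:4][cH:1][cH:11]2)cc1.[H][H]`, one bond has to be made, H8-H11, and two have to be broken, C8-H8 and C11-H11. Walking round the ring of the reactant gives the sequence C6, C7, C8, C4, C1, C11 and back to C6, a six-membered ring of carbon atoms. Two double bonds are drawn in it, C7-C6 and C1-C4. C8 and C11 are its two methylene carbons, each joined to two ring neighbours and two hydrogens; H8 is bonded to C8 and H11 to C11. Two ring atoms lie between these carbons on either side: C7 and C6 along one arc, C4 and C1 along the other. The two departing hydrogens thus come from different carbons, and each of these carbons keeps one hydrogen. C6 carries no hydrogen; it bears a phenyl ring with a nitro group at the position para to the point of attachment. None of the bonds of that ring or of the nitro group changes in this step. With H8 and H11 gone, C8 and C11 each have three bonded neighbours. The ring bonds at these two carbons, C8-C7, C8-C4, C6-C11 and C11-C1, are single as drawn in the reactant and gain double-bond character. C7-C6 and C1-C4 change the other way, from double bonds to bonds of the second phenyl ring of the product. The product `O=[N+]([O-])c1ccc(-[c:6]2[cH:7][cH:8][cH:4][cH:1][cH:11]2)cc1` is a biphenyl with one nitro group, and the second product, `[H][H]`, is molecular hydrogen made of H8 and H11. All of this is one step with one saddle point between the cyclohexadiene and the two products, and the question is how high that saddle point stands.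

No structure was relaxed in a solvent: each number there rests on single points at the gas-phase geometries and is set against the gas phase; energies are electronic, at B3LYP-D3(BJ)/def2-SVP, the barrier counted from the minimum at the reactant end of the path; 0.5 kcal/mol or less counts as about the same. For this loss of H8 and H11 the calculation gives a barrier of 46.2 kcal/mol in the gas phase. With the conductor-like model, acetonitrile lowers the barrier by 0.2 kcal/mol; toluene lowers it by 0.1 kcal/mol: both count as about the same as in the gas phase. With SMD, acetonitrile leaves the barrier unchanged to the tenth of a kcal/mol; toluene raises it by 0.2 kcal/mol: both count as about the same as in the gas phase. The conductor-like model and SMD lie within 0.5 kcal/mol of each other in the barrier, for each solvent. By charge is meant the IAO charge. The named atoms are the ring carbons C1, C4, C6, C7, C8 and C11 with H8 and H11: at them H8-H11 forms, C8-H8 and C11-H11 break, and the ring bonds between the carbons change order. Signs aside, the named atoms bear 0.34 e less charge at the transition state than at the reactant end of the path. Of every 100 steps computed alike whose named atoms bear over 0.10 e less charge, signs aside, at the transition state, acetonitrile in the conductor-like model lowers the barrier in 30, leaves it about the same in 35 and raises it in 35: this step is one of the 35 with about the same barrier; in SMD acetonitrile leaves this step's barrier about the same.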